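`COC[N:2]=[N+:3]=[N-:8].CCC[C:1](C)=[CH2:6]`

The ring to keep in view has five atoms: N2, N3 and N8 on one partner, C1 and C6 on the other. The step as drawn is `COC[N:2]=[N+:3]=[N-:8].CCC[C:1](C)=[CH2:6]>>CCC[C@:1]1(C)[N:8]=[N:3][N:2](COC)[CH2:6]1`. The step drawn here, read from left to right, is a 1,3-dipolar cycloaddition of an azide to an alkene.

Left side of the arrow: the chain of three nitrogens runs N2, N3, N8, with N2 carrying the methoxymethyl group, N3 drawn with the formal plus charge and the terminal N8 with the formal minus charge. The other partner has one carbon-carbon double bond, C6-C1. C6 is a methylene end; C1 carries a methyl group and a propyl chain.

Right side of the arrow: N2 is bonded to C6 and N8 to C1, so the chain and the two carbons are closed into a ring. The drawn ring has three nitrogens and two carbons. The methylene end C6 meets N2, the nitrogen with the methoxymethyl group, and C1, the carbon with the two alkyl groups, meets the terminal N8. Two bonds form, N2-C6 and N8-C1, and nothing is drawn as breaking. N2-N3 drops to a single bond, and C6-C1 drops to a single bond. N3-N8 is drawn double on both sides of the arrow.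

Energies and lengths have to come from the calculation. Two conventions for reading them: by bond order is meant the Wiberg bond order in the IAO basis. Unless something else is named, an energy here is an electronic energy at B3LYP-D3(BJ)/def2-SVP in the gas phase and a barrier is counted from the complex of the two partners.

Now along the path. Take the pairs that must join, N2 with C6 and N8 with C1: 3% into the stretch of the path in which the bonds change, the electronic energy at B3LYP-D3(BJ)/def2-SVP in the gas phase stands at 11.2 kcal/mol above the complex of the two partners; N2-C6 is 2.52 Å long (bond order 0.06), N8-C1 is 2.62 Å long (0.05).

On to the saddle point. Where does the transition state lie? The transition state lies at 44% of the stretch of the path in which the bonds change. How high is it? The calculation gives a barrier that comes to 19.6 kcal/mol above the complex of the two partners, in electronic energy at B3LYP-D3(BJ)/def2-SVP in the gas phase. Right beside it stands a barrier that comes to 24.8 kcal/mol above the complex of the two partners, in electronic energy at ωB97M-V/def2-TZVP//B3LYP-D3(BJ)/def2-SVP in the gas phase. And how far have the two forming bonds come at that structure? At the transition state the two forming bonds stand, on average, at 35% of their change in bond order; under 40% counts as early and over 60% as late, so it is early; the per cent of the stretch measures something else, the place on the way. The path runs in one stage.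

Back to the same two pairs, N2 with C6 and N8 with C1: 99% into the stretch of the path in which the bonds change, the electronic energy at B3LYP-D3(BJ)/def2-SVP in the gas phase stands at 11.7 kcal/mol below the complex of the two partners; N2-C6 is 1.57 Å long (bond order 0.92), N8-C1 is 1.60 Å long (0.90). The point at 99% of that stretch is not the path's end: its energy stands 10.2 kcal/mol above the minimum at the product end of the path. For the step as a whole, the calculation has a reaction energy that comes to -21.9 kcal/mol between the minima at the two ends of the path, in electronic energy at B3LYP-D3(BJ)/def2-SVP in the gas phase.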